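On the left of `COc1ccc(-c2cc[c:9]([N:3]=[N+:6]=[N-:7])[n:2]c2)cc1>>COc1ccc(-c2cc[c:9]3[n:3][n:6][n:7][n:2]3c2)cc1`, an azido group sits on C9 of a pyridine ring, joined through N3, and the ring nitrogen N2 is the direct neighbour of C9. The chain runs N3, N6, N7, with a formal plus charge on N6 and a formal minus charge on N7. N2 carries no substituent and no hydrogen. The other neighbour of C9 is a ring carbon bearing hydrogen. The carbon across the ring from C9 carries a phenyl group, and that phenyl group bears a methoxy group at its para position.

What does the step do to these atoms? Counted along the chain from C9, N7 is the third nitrogen, and it is the atom that becomes bonded to the ring nitrogen: N2-N7 forms. This is the one bond drawn as new, and no bond is drawn as broken. The five atoms C9, N3, N6, N7 and N2 then make up a new ring. Four of its atoms are nitrogen, so it is a tetrazole ring. It shares C9 and N2 with the six-membered pyridine ring.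

What else can be read from the right-hand side? In the product N3 is bonded to C9 and N6, N6 to N3 and N7, and N7 to N6 and N2. The product carries no formal charge. Nothing is lost and nothing is added, so reactant and product are isomers. The phenyl group and its methoxy group stand on the same carbons on both sides of the arrow.

How high is the barrier to this ring closure?

No structure was relaxed in a solvent: each number there rests on single points at the gas-phase geometries and is set against the gas phase; energies are electronic, at B3LYP-D3(BJ)/def2-SVP, the barrier counted from the minimum at the reactant end of the path; 0.5 kcal/mol or less counts as about the same.

The calculation assigns this ring closure a barrier of 20.5 kcal/mol in the gas phase.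

For acetonitrile, the conductor-like model lowers the barrier by 1.4 kcal/mol; SMD lowers it by 2.2 kcal/mol.

For toluene, the conductor-like model lowers the barrier by 0.7 kcal/mol; SMD lowers it by 1.4 kcal/mol.

In the conductor-like model the barrier comes out 0.7 kcal/mol lower in acetonitrile than in toluene.

By charge is meant the IAO charge. The labelled atoms are the ring nitrogen N2, the ring carbon C9 and the three azido nitrogens N3, N6 and N7, and at them N2-N7 forms, C9-N3 gains double-bond character and the order of N6-N7 goes down. Signs aside, the labelled atoms bear 0.37 e less charge at the transition state than at the reactant end of the path. Of every 100 steps computed alike whose labelled atoms bear over 0.10 e less charge, signs aside, at the transition state, acetonitrile in the conductor-like model lowers the barrier in 31, leaves it about the same in 36 and raises it in 33: this step is one of the 31 with the lower barrier; in SMD acetonitrile lowers this step's barrier.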